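`CCOC(=O)C[S:1]CC.FC(F)(F)[C:2](=[O:7])[O:5][OH:9]`

Notes to self. S1 carries an ethyl group on one side and a methylene on the other, and that methylene leads on to the ethyl ester. In the other partner, C2 bears the trifluoromethyl group and a doubly bonded O7, and it also bears O5, which is joined to O9. H9 sits at the end of that chain, on O9.

The reaction as drawn: `CCOC(=O)C[S:1]CC.FC(F)(F)[C:2](=[O:7])[O:5][OH:9]>>CCOC(=O)C[S@@:1](CC)=[O:9].FC(F)(F)[C:2]([OH:7])=[O:5]`

As drawn, from left to right, this step is an oxidation of a sulfide or thiophene at sulfur by a peracid.

The barrier is computed for the neutral sulfide and the neutral peracid in the gas phase, so it gives no rate, and this step alone does not show how a sulfide compares with its sulfoxide.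

Reading the drawing, S1-O9 forms and H9-O7 forms, while O9-H9 breaks and O9-O5 breaks. On the acid side, O5-C2 rises to a double bond and C2-O7 drops to a single bond.

The forecaster reasoned that the trifluoromethyl group should make the carboxylate fragment an excellent leaving group. It reasoned that the ester group should weaken S1 somewhat as a nucleophile, but that S1 should stay quite reactive. The forecaster judged that oxygen transfer to a sulfide should be facile, and it guessed a figure for the barrier on those grounds. The forecaster expected O9-O5 to change before H9-O7. It reasoned that the proton transfer would be a consequence of negative charge developing on the carboxylate oxygens. The forecaster reasoned that the proton hop would lag behind the heavy atoms, so that the path would run in two stages. The forecaster expected a central transition state, with the oxygen-oxygen stretch and the sulfur-oxygen approach roughly midway.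

Now the path itself, from the reactant end.

The level is B3LYP-D3(BJ)/def2-SVP in the gas phase, the energies are given in electronic energy and a barrier is counted from the complex of the two partners, unless something else is named.

The bond orders are of Wiberg's kind, in the IAO basis and the charges are IAO charges.

The atoms to watch are S1, O9, O5 and H9: the point at 3% of the stretch of the path in which the bonds change has an electronic energy at B3LYP-D3(BJ)/def2-SVP in the gas phase of 8.6 kcal/mol above the complex of the two partners, with 2.54 Å for S1-O9 (bond order 0.12), 1.89 Å for H9-O7 (0.06), 0.99 Å for O9-H9 (0.77), 1.51 Å for O9-O5 (0.85).

Where does the transition state lie? The transition state lies at 24% of the stretch of the path in which the bonds change.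

The blind forecast that the transition state would be central does not hold: early or late is judged here by the bond orders: on average the four forming and breaking bonds have come 19% of their way at the transition state (early under 40%, late over 60%), which makes it early; the place on the way, in per cent of the stretch, is a second measure.

How high is this point? The computed climb comes out as a 17.5 kcal/mol barrier above the complex of the two partners, in electronic energy at ωB97M-V/def2-TZVP//B3LYP-D3(BJ)/def2-SVP in the gas phase.

Beside it the calculation has a 10.9 kcal/mol barrier above the complex of the two partners, in electronic energy at B3LYP-D3(BJ)/def2-SVP in the gas phase.

The blind forecast of 11.0 kcal/mol for the barrier in electronic energy above the complex of the two partners at B3LYP-D3(BJ)/def2-SVP in the gas phase was 0.1 kcal/mol too high, which counts as a hit.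

Do the bonds change together or one after the other? The blind forecast that the path would run in two stages does not hold: along the path the bonds change in one stage.

Turning to O9-O5 and H9-O7: the forecast that O9-O5 would change before H9-O7 along the path holds: along the path O9-O5 changes before H9-O7.

For the heavy atoms, O9-O5 is half changed at 32% of the stretch of the path in which the bonds change, and S1-O9 is half changed at 43% of that stretch.

For the proton, H9-O7 is half changed at 91% of that stretch, and O9-H9 is half changed at 93% of that stretch.

Along the path H9-O7 and O9-H9 change together.

Back to S1-O9 and O9-O5, with H9 still in view: the point at 74% of the stretch of the path in which the bonds change has an electronic energy at B3LYP-D3(BJ)/def2-SVP in the gas phase of 3.5 kcal/mol below the complex of the two partners, with 1.68 Å for S1-O9 (bond order 0.93), 1.74 Å for H9-O7 (0.17), 1.05 Å for O9-H9 (0.66), 2.28 Å for O9-O5 (0.07).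

At 74% of that stretch the path is not yet at its end: the energy there lies 40.5 kcal/mol above the minimum at the product end of the path.

The calculation gives a -44.0 kcal/mol reaction energy between the minima at the two ends of the path, in electronic energy at B3LYP-D3(BJ)/def2-SVP in the gas phase. Oxidised sulfur needs a larger basis than def2-SVP. For steps of this kind the more reliable ωB97M-V/def2-TZVP puts the reaction energy about 10 kcal/mol lower than B3LYP-D3(BJ)/def2-SVP does, which would make it about -54 kcal/mol for this step.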